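The first thought on seeing the structures is of what meets and what leaves: `C/[N+:6]([CH2-:9])=[CH:3]/C.CC[C:4]#[C:2]C>>CC[C:4]1=[C:2](C)[C@@H:3](C)[N:6](C)[CH2:9]1`. As drawn, from left to right, this step is a 1,3-dipolar cycloaddition of an azomethine ylide to an alkyne. Partner A is `[CH2-:9]/[N+:6](C)=[CH:3]\C`, which bears C3, N6 and C9, and partner B is `C[C:2]#[C:4]CC`, which bears C2 and C4.

Which atoms are joined to which? In partner A, N6 carries a formal positive charge and a methyl group, and it is bonded to C3 and to C9. C9 is a methylene end with a formal negative charge, and C3 bears a methyl group. In partner B, the triple bond joins C4, which bears an ethyl group, to C2, which bears a methyl group. Two bonds form, C3-C2 and C9-C4, and these close a five-membered ring in which C2 and C4 are joined by a double bond and the C3-N6 double bond has become a single bond.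

How high should the barrier be? The forecaster judged partner A to be unstabilized and strongly nucleophilic at both ends. It reasoned that partner B carried only alkyl groups and no conjugating acceptor. The forecaster concluded that such a pairing would be feasible but not fast.

Which forming bond should be the shorter one at the transition state? The forecaster argued that the unsubstituted C9 was the more exposed and more carbanion-like end. It judged the methyl-bearing C3 to be the more encumbered end. It thought the ethyl group on C4 only mildly more demanding than the methyl group on C2. It expected C9-C4 to be the shorter bond at the transition state and C3-C2 the longer one.

Where on the path should the transition state stand? The forecaster reasoned that a triple bond and a charge-separated partner A would turn into a neutral ring with a double bond. It expected a strongly exothermic step from that change. The forecaster concluded that the transition state would be early, with both forming bonds still long against their final lengths.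

What does the optimised transition state look like? The calculation locates a saddle point with a single imaginary frequency of 310i cm-1. C3-C2 makes up 49% of the stretching of the two forming bonds in the imaginary mode, and C9-C4 makes up 51% of the stretching of the two forming bonds in the imaginary mode. The optimised structure has a C3-C2 distance of 2.47 Å at the transition state. The forecast of 2.40 Å for C3-C2 proved 0.07 Å too short, which counts as a hit. On the other side of the ring it has a C9-C4 distance of 2.45 Å. The forecast of 2.25 Å for C9-C4 proved 0.20 Å too short.

Bonds come next, and by bond order is meant the Wiberg bond order in the IAO basis, by charge the IAO charge, at B3LYP-D3(BJ)/def2-SVP. How far have they come? The two forming bonds carry a C3-C2 bond order of 0.21 at the transition state and a C9-C4 bond order of 0.23. Those already in place show a C3-N6 bond order of 1.32, a C9-N6 bond order of 1.32 and a C2-C4 bond order of 2.54. On average the two forming bonds stand at 22% of their change in bond order. The path ends with a C3-C2 distance of 1.52 Å at the product end of the path and a C9-C4 distance of 1.51 Å. The blind forecast that the transition state would be early holds: the transition state is early.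

What sort of passage is this? The path has a single stage, and along the path C9-C4 and C3-C2 change together. C9-C4 and C3-C2 are about equally far along at the transition state, with a synchronicity of 0.97 at the transition state. Partner A has given up 0.13 e of charge at the transition state, and partner B has taken up 0.13 e of charge at the transition state.

What does the climb cost? The level is ωB97M-V/def2-TZVP//B3LYP-D3(BJ)/def2-SVP in the gas phase, the energies are given in electronic energy and a barrier is counted from the complex of the two partners, unless something else is named. The bill opens with 7.4 kcal/mol of electronic energy to distort partner A into its transition-state shape at B3LYP-D3(BJ)/def2-SVP in the gas phase. Partner B asks for 9.2 kcal/mol of electronic energy to distort partner B into its transition-state shape at B3LYP-D3(BJ)/def2-SVP in the gas phase. Contact between them brings an electronic interaction energy of -14.4 kcal/mol between the two distorted partners at the transition state at B3LYP-D3(BJ)/def2-SVP in the gas phase. The whole step carries a -76.3 kcal/mol reaction energy at ωB97M-V/def2-TZVP//B3LYP-D3(BJ)/def2-SVP in the gas phase, in electronic energy, between the minima at the two ends of the path. The climb comes out as a 2.1 kcal/mol barrier at B3LYP-D3(BJ)/def2-SVP in the gas phase, in electronic energy, above the separated molecules. Beside it stands a 9.2 kcal/mol barrier at ωB97M-V/def2-TZVP//B3LYP-D3(BJ)/def2-SVP in the gas phase, in electronic energy, above the complex of the two partners. The blind forecast of 18.0 kcal/mol for the barrier in electronic energy above the complex of the two partners at ωB97M-V/def2-TZVP//B3LYP-D3(BJ)/def2-SVP in the gas phase proved 8.8 kcal/mol too high.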